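Bonds made and broken in `O=[CH:7]O.C=[C:3](C)[O:6]C>>C[OH:6].C=[C:3](C)[C:7](=O)O`: C3-C7 and O6-H7 form, C7-H7 and C3-O6 break. The class of this step gathers steps that start from two molecules, drawn from a public data set and recomputed alike, in each of which, as here, a carbon-carbon bond forms, a hydrogen-oxygen bond forms, a carbon-hydrogen bond breaks and a carbon-oxygen bond breaks. The class takes in which changing bonds share an atom and leaves out all else in a structure; in size the members go up to 10 non-hydrogen atoms.

One reactant is formic acid, `O=[CH:7]O`. Its carbon C7 carries a doubly bonded oxygen, a hydroxyl group and the hydrogen H7, so C7-H7 is the bond from the acid carbon to its only hydrogen. The other reactant is methoxypropene, `C=[C:3](C)[O:6]C`. Here C3 carries three things: a double bond to a methylene end, a methyl group and the oxygen O6. O6 is an ether oxygen: besides C3 it bears a methyl group of its own and no hydrogen. C3 itself has no hydrogen, and the methylene end has two. All four species are neutral as drawn, and no ring stands in any of them. At the saddle point the reacting atoms C3, C7, H7 and O6 form a ring of four atoms. The products are methanol, `C[OH:6]`, where O6 now bears the former H7, and methacrylic acid, `C=[C:3](C)[C:7](=O)O`, where C3 now bears the carboxylic acid carbon C7 in place of the methoxy group.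

Geometries from B3LYP-D3(BJ)/def2-SVP; on them electronic energies in the gas phase, barriers from the separated molecules. From B3LYP-D3(BJ)/def2-SVP to ωB97M-V/def2-TZVP this step's barrier goes from 86.0 kcal/mol to 89.5 kcal/mol: by +3.5 kcal/mol. The class's own record, 72 steps computed alike: a median move of +6.3 kcal/mol, eight of ten from +4.5 kcal/mol to +8.4 kcal/mol: this step lies under the lower end of that span. For a next step computed alike expect the barrier at ωB97M-V/def2-TZVP within 2.1 kcal/mol of its barrier at B3LYP-D3(BJ)/def2-SVP plus the class's median: eight of ten or more of the counted steps lay inside. With nothing added this step's barriers at B3LYP-D3(BJ)/def2-SVP and at ωB97M-V/def2-TZVP lie 3.5 kcal/mol apart; the class's median added gives a sum of 92.3 kcal/mol, 2.8 kcal/mol away: outside the allowance. This step is one of the 72 steps counted.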